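Every bond stays in place through this step, and the thiazole ring, its acetyl group and its aminopyridine group keep their connections on both sides. Here is the molecule: `O=C(C)c1c(s[c:8]([n:5]1)[NH:4][C:7]([C:6]([NH2:2])(C)C)=[O:1])-c1cc(N)cnc1`. The energies and structures were taken from the neural network potential OrbMol v2. What turns? The motion is a rotation about the bond from carbon to nitrogen of an N-aryl amide. Now look at the groups on that bond. C7 carries O1 and C6, and C6 bears twin methyl groups and an amine nitrogen with H2. N4 carries H4 and C8, the ring carbon that lies between sulfur and N5. The drawing gives you the connections and leaves the shape open, and you can put your questions to it in turn.

Which neighbour of N4 faces O1? At the outset C8 stands on the side of O1, and at the finish H4 does. Does anything else turn? A turn about C8-N4 comes with the motion. C7-C6 turns as well on the way. How do the torsions run? The dihedral angle O1-C7-N4-H4 reads 76° at the top, against about 180° at the outset and about 5° at the finish. At the top the torsion O1-C7-N4-C8 comes to -59°; it is about 0° at the outset and about -170° at the finish. At the top C8 and H4 straddle the carbonyl plane and lean toward O1. What happens to the turning bond? At the top C7-N4 is 1.47 Å; it is 1.37 Å at the outset and 1.40 Å at the finish. At the top C7-O1 comes to 1.19 Å; it is 1.22 Å at the outset and 1.21 Å at the finish. What does N4 do? The sum of the three bond angles at N4 moves from 360° through about 345° at the top to 360°. The tilt about C8-N4, counted from flat, is about 0° at the outset, about 35° at the top and about 30° at the finish. OrbMol v2 was trained to match ωB97M-V in def2-TZVPD. Where does H2 travel, out on the amine? The distance H2···N5 is 5.8 Å at the outset, 4.5 Å at the top and 2.1 Å at the finish.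

How far up does the path climb? Gas-phase electronic energy is meant, measured from the first minimum. The molecule passes through a saddle point 16.6 kcal/mol above the start. One initial conformer underlies the barrier. Where does it come to rest? The end lies 7.4 kcal/mol above the start. That leaves 9.2 kcal/mol for the reverse step. Just one of the two paths over the top was calculated.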